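`CCOC(=O)C[S:4]C.COC(=O)[CH2:3][Cl:9]`

The sulfur atom S4 of `CCOC(=O)C[S:4]C` carries a methyl group and a methylene group, and that methylene bears an ethyl ester group. The carbon C3 of `COC(=O)[CH2:3][Cl:9]` carries the chlorine atom Cl9, two hydrogens and the carbonyl carbon of a methyl ester group. The reaction as drawn is `CCOC(=O)C[S:4]C.COC(=O)[CH2:3][Cl:9]>>CCOC(=O)C[S@+:4](C)[CH2:3]C(=O)OC.[Cl-:9]`. The bond S4-C3 forms and the bond C3-Cl9 breaks; S4 carries a formal positive charge in the product, and Cl9 appears as chloride. As drawn, from left to right, this step is a bimolecular alkylation of a sulfide by an alkyl halide to a sulfonium salt.

From the structures one would expect S4 to attack C3 from the side opposite Cl9. The forecaster reasoned that the ester group on the methylene would make S4 a somewhat weaker donor than the sulfur of a simple dialkyl sulfide and that S4 would still be a soft, polarizable nucleophile. The carbonyl group beside C3 should delocalize the negative charge that builds on that carbon during the attack. The forecaster concluded that these effects would favour a single displacement with one saddle. A path in one stage was expected to run from the complex of the partners to the ion pair. The forecaster reasoned that the two bond changes would be coupled through C3 and that they would change together. The forecaster expected a roughly thermoneutral step, and that should put the transition state near the middle of the path. The polar continuum should stabilize the separating charges. The forecaster inferred a value for the barrier from the moderate nucleophilicity of the sulfide, the carbonyl group and this stabilization.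

In what comes next, barriers are counted from the complex of the two partners; unless something else is named they are given in electronic energy, in a conductor-like polarizable continuum model of acetonitrile, at B3LYP-D3(BJ)/ma-def2-SVP (with p functions on hydrogen); the geometries were optimised in that medium too. For the changing bonds, the bond orders are of Wiberg's kind, in the IAO basis and the charges are IAO charges. The blind forecast that the path would run in one stage holds: the path has a single stage.

At C3 the two bonds to look at are S4-C3 and C3-Cl9: 24% into the stretch of the path in which the bonds change, the electronic energy at B3LYP-D3(BJ)/ma-def2-SVP (with p functions on hydrogen) in a conductor-like polarizable continuum model of acetonitrile stands at 9.8 kcal/mol above the complex of the two partners; S4-C3 is 2.68 Å long (bond order 0.15), C3-Cl9 is 2.09 Å long (0.73). Where does the transition state lie? The transition state comes at 50% of the stretch of the path in which the bonds change. The blind forecast that the transition state would be central holds: judged by how far the bond changes have come at the transition state, 50% on average (under 40% early, over 60% late), the transition state is central; the per cent of the stretch says where it lies on the way, which is another measure.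

At that saddle the calculation finds a 23.2 kcal/mol barrier in electronic energy above the complex of the two partners at ωB97M-V/def2-TZVP//B3LYP-D3(BJ)/ma-def2-SVP (with p functions on hydrogen) in a conductor-like polarizable continuum model of acetonitrile. The path's own profile has a 14.7 kcal/mol barrier in electronic energy above the complex of the two partners at B3LYP-D3(BJ)/ma-def2-SVP (with p functions on hydrogen) in a conductor-like polarizable continuum model of acetonitrile. The blind forecast of 22.0 kcal/mol for the barrier in electronic energy above the complex of the two partners at B3LYP-D3(BJ)/ma-def2-SVP (with p functions on hydrogen) in a conductor-like polarizable continuum model of acetonitrile was 7.3 kcal/mol too high.

Of the changing bonds, S4-C3 reaches half of its change at 56% of the stretch of the path in which the bonds change, and C3-Cl9 reaches half of its change at 44% of that stretch. As for their sequence, the blind forecast that the two bonds would change together along the path has the numbers leaning against it: they put C3-Cl9 ahead of S4-C3, though not by enough on every measure for a firm call.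

Past the transition state, the atom to look at is again C3: 76% into the stretch of the path in which the bonds change, the electronic energy at B3LYP-D3(BJ)/ma-def2-SVP (with p functions on hydrogen) in a conductor-like polarizable continuum model of acetonitrile stands at 9.7 kcal/mol above the complex of the two partners; S4-C3 is 2.16 Å long (bond order 0.71), C3-Cl9 is 2.62 Å long (0.15). The point at 76% of that stretch is not the path's end: its energy stands 11.8 kcal/mol above the minimum at the product end of the path. The calculation gives a reaction energy in electronic energy between the minima at the two ends of the path at B3LYP-D3(BJ)/ma-def2-SVP (with p functions on hydrogen) in a conductor-like polarizable continuum model of acetonitrile that comes to -2.1 kcal/mol. B3LYP-D3(BJ)/ma-def2-SVP puts this step's reaction energy too low: on the same geometries ωB97M-V/def2-TZVP gives +2.0 kcal/mol. In electronic energy the step is therefore uphill, not downhill.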